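The bonds we have to make and break stand in this drawing: `CC(C)/[CH:2]=[CH:5]\[CH2:6][O:4][C:7]#[N:8]>>CC(C)[C@@H:2]([CH:5]=[CH2:6])[N:8]=[C:7]=[O:4]`. N8-C2 forms, and this new bond joins the nitrogen of the cyano group to C2, the carbon that carries the isopropyl group. O4-C6 breaks, and the methylene carbon C6 parts from its oxygen. Around these two changes we see C5-C2 drop to a single bond, while C6-C5 rises to a double bond and C7-O4 rises to a double bond. The triple bond N8-C7 is drawn as a double bond in the product. Reading along the reactant, we find that C2, C5, C6, O4, C7 and N8 make one chain: the new bond joins its two ends, and the bond that breaks lies in its middle. The step drawn here, read from left to right, is a [3,3]-sigmatropic rearrangement of an allylic cyanate or thiocyanate to an isocyanate or isothiocyanate. At the saddle point the reacting atoms form a ring of six atoms. The saddle point and the minima on both sides were optimised at B3LYP-D3(BJ)/def2-SVP, and every other level we use is a single point on those structures. How high does the saddle point stand over the reactant? How much energy separates reactant and product? And how far do these numbers differ when we keep the structures and replace the level? Here the level is B3LYP-D3(BJ)/def2-SVP in the gas phase, energies are told in electronic energy and a barrier is measured from the reactant at its lowest located minimum, save where something else is named. For the step as drawn, the calculation gives a barrier of 15.1 kcal/mol in electronic energy above the reactant at its lowest located minimum at B3LYP-D3(BJ)/def2-SVP in the gas phase. The step as a whole has a reaction energy that comes to -30.3 kcal/mol in electronic energy between the reactant and the product, each at its lowest located minimum at B3LYP-D3(BJ)/def2-SVP in the gas phase. Now we hold the structures still and change only the functional, staying with the same basis set. Single points on those structures give a barrier of 18.5 kcal/mol in electronic energy above the reactant at its lowest located minimum at PBE0-D3(BJ)/def2-SVP//B3LYP-D3(BJ)/def2-SVP in the gas phase. The same single points yield a reaction energy that comes to -32.3 kcal/mol in electronic energy between the reactant and the product, each at its lowest located minimum at PBE0-D3(BJ)/def2-SVP//B3LYP-D3(BJ)/def2-SVP in the gas phase. In electronic energy in the gas phase, the change from B3LYP-D3(BJ)/def2-SVP to PBE0-D3(BJ)/def2-SVP//B3LYP-D3(BJ)/def2-SVP raises the barrier, counted from the reactant at its lowest located minimum, by 3.4 kcal/mol. Then we replace functional and basis set at once. On the same structures we now have a barrier of 19.4 kcal/mol in electronic energy above the reactant at its lowest located minimum at ωB97X-D/def2-TZVP//B3LYP-D3(BJ)/def2-SVP in the gas phase. The step as a whole then has a reaction energy that comes to -28.8 kcal/mol in electronic energy between the reactant and the product, each at its lowest located minimum at ωB97X-D/def2-TZVP//B3LYP-D3(BJ)/def2-SVP in the gas phase. In electronic energy in the gas phase, the change from B3LYP-D3(BJ)/def2-SVP to ωB97X-D/def2-TZVP//B3LYP-D3(BJ)/def2-SVP raises the barrier, counted from the reactant at its lowest located minimum, by 4.3 kcal/mol.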